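Note to self, so I can reread this later. Two bonds have to form in `COc1ccc([C:9]#[N+:2][N-:7]C)cc1.CO[C:1]#[CH:5]>>COc1ccc(-[c:9]2[n:2][n:7](C)[cH:5][c:1]2OC)cc1`: C9-C1 and N7-C5. No bond has to break outright. C9-N2 and C1-C5 are triple bonds on the left and ring bonds on the right. C9 carries the methoxyphenyl ring, N7 the methyl group, C1 the methoxy group and C5 a hydrogen. The product's new ring has five atoms.

The step drawn here, read from left to right, is a 1,3-dipolar cycloaddition of a nitrile imine to an alkyne.

How high is the climb from the complex of the two partners to the saddle point? Is that one number, or does it move when the kind of energy or the level changes? In which direction does it move each time?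

Unless something else is named, an energy here is an electronic energy at ωB97M-V/def2-TZVP on geometries from B3LYP-D3(BJ)/def2-SVP in the gas phase, and a barrier is counted from the complex of the two partners. For this saddle point, that convention yields an 11.2 kcal/mol barrier at ωB97M-V/def2-TZVP//B3LYP-D3(BJ)/def2-SVP in the gas phase, in electronic energy, above the complex of the two partners.

Now the kinds of energy, one at a time, all for this same saddle point. Zero-point energy is the vibrational energy that a molecule retains even in its lowest vibrational state. Including that term gives an 11.1 kcal/mol barrier at ωB97M-V/def2-TZVP//B3LYP-D3(BJ)/def2-SVP in the gas phase, in electronic energy with zero-point energy, above the complex of the two partners. The next kind brings a 10.1 kcal/mol barrier at ωB97M-V/def2-TZVP//B3LYP-D3(BJ)/def2-SVP in the gas phase, in enthalpy, above the complex of the two partners.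

Where does the saddle point land once free energy comes in? The harmonic treatment gives a 15.0 kcal/mol barrier at ωB97M-V/def2-TZVP//B3LYP-D3(BJ)/def2-SVP in the gas phase, in free energy (harmonic, 1 atm), above the complex of the two partners. Handling the low modes differently gives a 13.1 kcal/mol barrier at ωB97M-V/def2-TZVP//B3LYP-D3(BJ)/def2-SVP in the gas phase, in free energy (low modes after Grimme, 1 atm), above the complex of the two partners. What does the standard state do to these two? The harmonic case now reads as a 15.0 kcal/mol barrier at ωB97M-V/def2-TZVP//B3LYP-D3(BJ)/def2-SVP in the gas phase, in free energy (harmonic, 1 M), above the complex of the two partners. The other treatment comes to a 13.1 kcal/mol barrier at ωB97M-V/def2-TZVP//B3LYP-D3(BJ)/def2-SVP in the gas phase, in free energy (low modes after Grimme, 1 M), above the complex of the two partners.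

The same walk can be retraced at the level of the geometries, as shifts. Starting with the zero-point term, the barrier, counted from the complex of the two partners, moves by 0.1 kcal/mol, which counts as about the same, when electronic energy with zero-point energy takes the place of electronic energy at B3LYP-D3(BJ)/def2-SVP in the gas phase. Next, the barrier, counted from the complex of the two partners, falls by 1.1 kcal/mol when enthalpy takes the place of electronic energy at B3LYP-D3(BJ)/def2-SVP in the gas phase. Then, for the harmonic case, the barrier, counted from the complex of the two partners, rises by 3.8 kcal/mol when free energy (harmonic, 1 atm) takes the place of electronic energy at B3LYP-D3(BJ)/def2-SVP in the gas phase. And for the other treatment of the low modes, the barrier, counted from the complex of the two partners, rises by 1.9 kcal/mol when free energy (low modes after Grimme, 1 atm) takes the place of electronic energy at B3LYP-D3(BJ)/def2-SVP in the gas phase.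

What happens if the geometries stay put and only the method for the energies changes? Here are the four side by side: on the geometries optimised at B3LYP-D3(BJ)/def2-SVP, the saddle point's and those of the minima on both sides, the barrier in electronic energy above the complex of the two partners in the gas phase comes to 9.8 kcal/mol at B3LYP-D3(BJ)/def2-SVP, 8.6 kcal/mol at B3LYP-D3(BJ)/6-31G(d), 10.2 kcal/mol at M06-2X/6-31G(d) and 11.2 kcal/mol at ωB97M-V/def2-TZVP. Each of the other two can also be set against the level of the geometries. For the first, from B3LYP-D3(BJ)/def2-SVP to B3LYP-D3(BJ)/6-31G(d)//B3LYP-D3(BJ)/def2-SVP the barrier, counted from the complex of the two partners, falls by 1.2 kcal/mol; both barriers are in electronic energy in the gas phase. For the second, from B3LYP-D3(BJ)/def2-SVP to M06-2X/6-31G(d)//B3LYP-D3(BJ)/def2-SVP the barrier, counted from the complex of the two partners, moves by 0.4 kcal/mol, which counts as about the same; both barriers are in electronic energy in the gas phase.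

Where does the step lead?

The calculation reports a -109.0 kcal/mol reaction energy at B3LYP-D3(BJ)/def2-SVP in the gas phase, in electronic energy, between the minima at the two ends of the path.

The path ends with a -112.2 kcal/mol reaction energy at ωB97M-V/def2-TZVP//B3LYP-D3(BJ)/def2-SVP in the gas phase, in electronic energy, between the minima at the two ends of the path.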